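Notes on one swapped group. Start from the drawing: `[CH2:9]=[CH:4][CH:6]=[CH2:7].C/[N:1]=[CH:8]/C1CC1>>C[N:1]1[CH2:7][CH:6]=[CH:4][CH2:9][C@@H:8]1C1CC1`. The diene is `[CH2:9]=[CH:4][CH:6]=[CH2:7]`, with C9 and C7 as its two ends. The imine `C/[N:1]=[CH:8]/C1CC1` has a methyl group on N1 and a cyclopropyl group on C8. Two bonds form, C9-C8 and C7-N1, and the product `C[N:1]1[CH2:7][CH:6]=[CH:4][CH2:9][C@@H:8]1C1CC1` is a six-membered ring holding one nitrogen. In the product C4-C6 rises to a double bond, and C9-C4, C6-C7 and C8-N1 drop to single bonds.

The methyl member swaps one thing: its diene is `[CH2:9]=[CH:4]/[CH:6]=[CH:7]/C`, with a methyl group on C7 where the hydrogen member has a hydrogen. That puts the change directly on an atom that gains a bond, the atom that ends up joined to N1. The imine stays as it was. Both members have an exo transition state.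

The forecaster reasoned that electrons would flow from the diene toward the imine. It reasoned that C7 would carry a share of positive charge at the transition state. A methyl group on C7 should stabilise that charge and should make the diene a better donor. The forecaster judged that the approach of this methyl group to N1 would be weakly felt. The forecaster concluded that the methyl member would have the lower barrier, by a gap it put a figure on.

Before any energy, the convention: the setting, unless another is named: electronic energy, ωB97M-V/def2-TZVP//B3LYP-D3(BJ)/def2-SVP, the gas phase, with a barrier measured from the separated molecules. On direction: the blind forecast that the methyl member would have the lower barrier holds: the barrier in electronic energy above the separated molecules at ωB97M-V/def2-TZVP//B3LYP-D3(BJ)/def2-SVP in the gas phase for the methyl member, 23.9 kcal/mol, is lower than that for the hydrogen member, 25.2 kcal/mol. The blind forecast of 1.5 kcal/mol for the gap by which the methyl member would lie below the other, both barriers taken in electronic energy above the separated molecules at ωB97M-V/def2-TZVP//B3LYP-D3(BJ)/def2-SVP in the gas phase, came out 0.2 kcal/mol too large, which counts as a hit. Stated as one difference, the barrier in electronic energy above the separated molecules at ωB97M-V/def2-TZVP//B3LYP-D3(BJ)/def2-SVP in the gas phase of the methyl member lies 1.3 kcal/mol below that of the hydrogen member.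

Now the transition states, bond by bond. The new group stands on C7. The next bond to ask about is C7-N1. The optimised structures have a C7-N1 distance of 1.82 Å at the transition state of the hydrogen member and a C7-N1 distance of 1.85 Å at the transition state of the methyl member. At the other diene end, C9-C8 at the transition state of the methyl member, 2.52 Å, is shorter than that bond at the transition state of the hydrogen member, 2.65 Å. Bond orders are Wiberg bond orders in the IAO basis, at B3LYP-D3(BJ)/def2-SVP. Taking each member in turn, at the transition state of the hydrogen member, C7-N1 is further along than C9-C8, and at the transition state of the methyl member, C7-N1 is further along than C9-C8. The two members are about the same in the share of its change in bond order that C9-C8 has made and the share of its change in bond order that C7-N1 has made, all at the transition state. The transition state is early in both members.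

At the product end of the step, the reaction energy in electronic energy between the separate, relaxed molecules of the two sides at ωB97M-V/def2-TZVP//B3LYP-D3(BJ)/def2-SVP in the gas phase for the methyl member, -30.5 kcal/mol, is higher than that for the hydrogen member, -32.5 kcal/mol. One more pair of barriers goes into these notes: the barrier in electronic energy above the separated molecules at B3LYP-D3(BJ)/def2-SVP in the gas phase for the hydrogen member, 19.1 kcal/mol, and that for the methyl member, 18.6 kcal/mol, are about the same.

Does the C9-C8 distance at the transition state go along with the barrier here?

In this pair the lower barrier in electronic energy above the separated molecules at ωB97M-V/def2-TZVP//B3LYP-D3(BJ)/def2-SVP in the gas phase goes with the shorter C9-C8 distance at the transition state.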